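A first look at the structures goes to the five-membered ring on the left of the arrow, a ring of four nitrogen atoms and one carbon atom: `C[c:8]1[n:5][n:9][n:6](-c2ccccc2Cl)[n:3]1>>C[C:8]#[N+:3][N-:6]c1ccccc1Cl.[N:5]#[N:9]`. As drawn, from left to right, this step is a loss of dinitrogen from a 2,5-disubstituted tetrazole to a nitrile imine. Reading the labels round the ring gives C8, N5, N9, N6, N3 and back to C8. The methyl group stands on C8, and the chlorophenyl group stands on N6 with its chlorine ortho to the point of attachment. Two ring bonds break as drawn, C8-N5 and N6-N9. The atoms N5 and N9 leave the ring as dinitrogen, `N#N`. The atoms C8, N3 and N6 remain in the nitrile imine `CC#[N+][N-]c1ccccc1Cl`, which keeps both groups.

The forecaster reasoned that the ring would unzip with both bonds going at once. It reasoned that the stable ring and the high-energy nitrile imine would both weigh against the step. The forecaster argued that dinitrogen would give only partial compensation. The methyl group should help a little at C8. The chlorophenyl group should help at N6, though the ortho chlorine should weaken that help. The forecaster judged that these two effects would ease the barrier without removing it, and it inferred its figure for the barrier from that balance. The forecaster thought that a step climbing in energy should have a saddle point resembling the products. It inferred a late transition state with both breaking bonds stretched past their ring values. The forecaster judged that the stronger C8-N5 bond would stretch more than N6-N9.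

How high is the climb out of this ring? Unless something else is named, an energy here is an electronic energy at ωB97M-V/def2-TZVP on geometries from B3LYP-D3(BJ)/def2-SVP in the gas phase, and a barrier is counted from the minimum at the reactant end of the path. The calculation gives a 44.7 kcal/mol barrier in electronic energy above the minimum at the reactant end of the path at ωB97M-V/def2-TZVP//B3LYP-D3(BJ)/def2-SVP in the gas phase. The blind forecast of 40.0 kcal/mol for the barrier in electronic energy above the minimum at the reactant end of the path at ωB97M-V/def2-TZVP//B3LYP-D3(BJ)/def2-SVP in the gas phase came out 4.7 kcal/mol too low. Across the whole step, from the tetrazole to the two products, the computed profile has a reaction energy of 18.1 kcal/mol in electronic energy between the minima at the two ends of the path at ωB97M-V/def2-TZVP//B3LYP-D3(BJ)/def2-SVP in the gas phase.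

Now to the saddle point itself, and to the two ring bonds that break in this step. The carbon-nitrogen bond starts from a C8-N5 distance of 1.36 Å at the reactant end of the path and reaches a C8-N5 distance of 1.76 Å at the transition state. The forecast of 2.15 Å for C8-N5 came out 0.39 Å too long. The nitrogen-nitrogen bond starts from an N6-N9 distance of 1.34 Å at the reactant end of the path and reaches an N6-N9 distance of 2.19 Å at the transition state. The forecast of 1.95 Å for N6-N9 came out 0.24 Å too short.

Lengths alone leave open how much of each bond remains, and for that the electronic structure of the optimised saddle point is the place to look. Charges are IAO charges and bond orders are Wiberg bond orders in the IAO basis, at B3LYP-D3(BJ)/def2-SVP. The two breaking bonds appear as C8-N5 with a bond order of 0.55 at the transition state and N6-N9 with a bond order of 0.30. In the two fragments taking shape, the saddle point has C8-N3 with a bond order of 1.91 and N9-N5 with a bond order of 2.51. The atoms of the ring carry charges as well. The aryl-bearing nitrogen goes from N6 with a charge of 0.14 e at the reactant end of the path to N6 with a charge of -0.18 e at the transition state. The departing pair can be read in the same way, and its outer atom goes from N5 with a charge of -0.21 e at the reactant end of the path to N5 with a charge of -0.05 e at the transition state. The ring carbon, for its part, goes from C8 with a charge of 0.19 e at the reactant end of the path to C8 with a charge of 0.13 e at the transition state.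

How far has each bond come on its way from ring to fragments? C8-N5 stands at 59% of its change in bond order, and N6-N9 stands at 77% of its change in bond order. On average the two breaking bonds stand at 68% of their change in bond order. The sequence of events along the path comes next. Along the path the bonds change in one stage, and along the path N6-N9 changes before C8-N5. The calculation assigns the step a synchronicity of 0.87 at the transition state. As for the position of the saddle point on the path, the blind forecast that the transition state would be late holds: the saddle point is late.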